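`COC[C:8]#[N+:2][N-:6]C.c1csc([CH:3]=[O:5])c1`

Note to self on this one: the bonds change in a ring of five atoms, and those atoms are C8, N2, N6, C3 and O5. The step as drawn is `COC[C:8]#[N+:2][N-:6]C.c1csc([CH:3]=[O:5])c1>>COC[C:8]1=[N:2][N:6](C)[C@H:3](c2cccs2)[O:5]1`. As drawn, from left to right, this step is a 1,3-dipolar cycloaddition of a nitrile imine to a carbonyl group.

Now read the partners one at a time. One partner is `COC[C:8]#[N+:2][N-:6]C`: C8 carries the methoxymethyl group and is joined to N2 by a triple bond, N2 holds the formal plus charge, and N6 holds the formal minus charge and a methyl group. The other partner is `c1csc([CH:3]=[O:5])c1`: C3 is the carbonyl carbon, it bears a hydrogen and a thiophene ring, and O5 is joined to it by a double bond. So C8 and N6 are the two ends of the chain C8, N2, N6, and C3 and O5 are the two ends of the carbonyl group.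

Two bonds form: C8-O5 and N6-C3. O5-C3 drops to a single bond. C8-N2 is drawn triple in the reactant and double in the product. In the drawn product, `COC[C:8]1=[N:2][N:6](C)[C@H:3](c2cccs2)[O:5]1`, the methoxymethyl group stays on C8, the methyl group stays on N6, and the thiophene ring stays on C3, which is now a stereocentre.

Conventions for these notes: the level is B3LYP-D3(BJ)/def2-SVP in the gas phase, the energies are given in electronic energy and a barrier is counted from the complex of the two partners, unless something else is named. Also, charges are IAO charges and bond orders are Wiberg bond orders in the IAO basis.

The path runs in one stage. The distances to keep an eye on are C8-O5 and N6-C3. At 3% of the stretch of the path in which the bonds change, the electronic energy at B3LYP-D3(BJ)/def2-SVP in the gas phase is 5.4 kcal/mol above the complex of the two partners, with C8-O5 at 2.61 Å (bond order 0.04), N6-C3 at 2.47 Å (0.10).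

Where does the transition state lie on that stretch? The transition state lies at 46% of the stretch of the path in which the bonds change.

How high does the barrier stand there? The calculation finds a barrier that comes to 10.4 kcal/mol above the complex of the two partners, in electronic energy at B3LYP-D3(BJ)/def2-SVP in the gas phase. Right beside it goes a barrier that comes to 10.6 kcal/mol above the complex of the two partners, in electronic energy at ωB97M-V/def2-TZVP//B3LYP-D3(BJ)/def2-SVP in the gas phase.

How far have the two forming bonds come at the transition state? Early or late is judged here by the bond orders: on average the two forming bonds have come 28% of their way at the transition state (early under 40%, late over 60%), which makes it early; the place on the way, in per cent of the stretch, is a second measure.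

And where do the atom pairs C8, O5 and N6, C3 stand at that saddle point? At 46% of the stretch of the path in which the bonds change, the electronic energy at B3LYP-D3(BJ)/def2-SVP in the gas phase is 10.4 kcal/mol above the complex of the two partners, with C8-O5 at 2.10 Å (bond order 0.24), N6-C3 at 2.12 Å (0.33).

The point at 46% of that stretch is not the path's end: its energy stands 49.4 kcal/mol above the minimum at the product end of the path. The path as a whole carries a -39.0 kcal/mol reaction energy between the minima at the two ends of the path, in electronic energy at B3LYP-D3(BJ)/def2-SVP in the gas phase. On the same geometries the more reliable ωB97M-V/def2-TZVP gives this step a reaction energy of -49.2 kcal/mol.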